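Start with what the forecaster could see, and what not. It had the two drawn molecules, the list of bonds that change, and the method that would be applied. It had no energy, no length and no bond order from the calculation. You are now in the same position, so look at the structures with me.

To name the players: partner A is `[CH3:9][C:4]#[N:11]`, which bears C4, H9, C9 and N11, and partner B is `C/[CH:2]=[CH:5]\[NH2:7]`, which bears C2, C5, H7 and N7. What has to happen? The methyl carbon C9 hands over H9, so C9-H9 breaks and C2-H9 forms. The amino nitrogen hands over H7, so N7-H7 breaks and H7-N11 forms. Count the reacting atoms around the loop and you find a ring of eight. On the product side you get `[H]/N=C/CC` and `C=C=N`.

How did the forecaster go on from there? The forecaster reasoned that turning the nitrile into its cumulated isomer should cost a good deal of energy, while the change on the enamine side should cost next to nothing. It reasoned that the step as a whole would therefore run uphill, and that the transition state should then look like the products. On the barrier, the forecaster argued that a strong bond from the methyl carbon to hydrogen would have to be cleaved without any separation of charge. It mistakenly thought that the hydrogen would be delivered to an unactivated alkene carbon, though C2 is in fact the nucleophilic carbon of an enamine, activated by the amino group. It also held that both transfers would have to go together in a floppy ring with imperfect alignment, so that the climb should lie somewhat above the energy of reaction. For the geometry, the forecaster concluded that C2-H9 should already be fairly short for a hydrogen in flight. It expected N7-H7 to be well stretched, with H7 drawn toward N11.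

Now to the saddle point itself. What are the four distances? The calculation gives C2-H9 at 1.19 Å and H7-N11 at 1.71 Å and C9-H9 at 1.85 Å and N7-H7 at 1.07 Å at the transition state. For reference, the path starts from an N7-H7 distance of 1.02 Å at the reactant end of the path and finishes with a C2-H9 distance of 1.11 Å at the product end of the path.

How far has each bond come? A word on conventions: charges are IAO charges and bond orders are Wiberg bond orders in the IAO basis, at B3LYP-D3(BJ)/def2-SVP. By that count, C9-H9 has covered 79% of the way to its product bond order at the transition state, and C2-H9 has covered 75% of the way to its product bond order. On the nitrogen side, N7-H7 has covered 20% of the way to its product bond order, and H7-N11 has covered 16% of the way to its product bond order. Averaged over the set, the four forming and breaking bonds have made 48% of their change in bond order on average. Is there an intermediate between the two transfers? According to the calculation, the path has a single stage, and along the path N7-H7 lags behind C9-H9. Does charge move between the molecules? In the calculation, partner A has taken up 0.38 e of charge at the transition state. So the forecaster's guess that there would be no separation of charge does not hold.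

Now the energies, and the convention comes with them: unless something else is named, an energy here is an electronic energy at ωB97M-V/def2-TZVP on geometries from B3LYP-D3(BJ)/def2-SVP in the gas phase, and a barrier is counted from the separated molecules. How high is the climb? The calculation finds that the same saddle point gives a barrier in electronic energy above the separated molecules in the gas phase of 31.3 kcal/mol at B3LYP-D3(BJ)/def2-SVP, 39.8 kcal/mol at M06-2X/def2-TZVP and 40.0 kcal/mol at ωB97M-V/def2-TZVP. And the two sides of the equation? The calculation gives a reaction energy of 23.4 kcal/mol in electronic energy between the separate, relaxed molecules of the two sides at ωB97M-V/def2-TZVP//B3LYP-D3(BJ)/def2-SVP in the gas phase.

That leaves the guesses, one at a time. On the height of the climb: the blind forecast of 42.0 kcal/mol for the barrier in electronic energy above the separated molecules at ωB97M-V/def2-TZVP//B3LYP-D3(BJ)/def2-SVP in the gas phase came out 2.0 kcal/mol too high, which counts as a hit. On where the saddle point lies along the way: the blind forecast that the transition state would be late does not hold: the transition state is central. On the new bond to carbon: the blind forecast of 1.38 Å for C2-H9 at the transition state came out 0.19 Å too long. On the bond from the amino nitrogen to its hydrogen: the forecast of 1.22 Å for N7-H7 came out 0.15 Å too long, which counts as a hit.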